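Student: Which bonds change in the two computed steps that begin with `[NH2:3][CH:4]([NH:5][OH:8])[C:9](=[O:2])O`, and how high is each barrier?

Tutor: Let us take the bonds of the opening step and see what they leave behind. In step 1 C9-O8 forms and C4-C9 and N5-O8 break. The labelled drawing of the reactant, `O[C:9](=[O:2])[CH:4]([NH2:3])[NH:5][OH:8]`, shows where these atoms sit. C4 is the carbon in the middle of the molecule. It bears one hydrogen and three heavy neighbours: the amino nitrogen N3, the nitrogen N5 and the carboxyl carbon C9. N5 bears a hydrogen and the hydroxyl oxygen O8. C9 bears the carbonyl oxygen O2 and a hydroxyl group that has no label. Read as a row, the reacting atoms are C9, C4, N5 and O8, each bonded to the next. At the saddle point these reacting atoms form a ring of four atoms, closed by the contact between C9 and O8.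

What does that leave behind? Two molecules: `[H]/N=C\N` and `O=C(O)O`. With labels they are `[H]/[N:5]=[CH:4]\[NH2:3]` and `O[C:9](=[O:2])[OH:8]`. In the products C4 and C9 sit in different molecules. The hydroxyl group of O8 stands on C9, which now bears two hydroxyl groups beside the carbonyl oxygen O2. N5 has no oxygen neighbour in the product and bears one hydrogen. C4-N5 rises to a double bond. C4 also bears its hydrogen and the amino nitrogen N3.

How far has each bond come in the picture at the saddle point? On the measures used: the charges are IAO charges and the bond orders are of Wiberg's kind, in the IAO basis, at B3LYP-D3(BJ)/def2-SVP on the data set's geometries. The optimised structure has C9-O8 at 1.62 Å and C4-C9 at 1.77 Å and N5-O8 at 1.92 Å at the saddle point of step 1. In bond orders it shows C9-O8 with a bond order of 0.63, C4-C9 with a bond order of 0.58 and N5-O8 with a bond order of 0.47. The fourth bond of the ring appears as C4-N5 with a bond order of 1.23.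

How high is the barrier? The energies are electronic energies, without zero-point or thermal corrections; the level is B3LYP-D3/TZVP, the medium the gas phase; a barrier counts from the side before its step, each molecule optimised on its own. The RGD1 data set reports no path followed from any of these saddle points at a DFT level: it tied each to its reaction by a trained classifier; the energies, at B3LYP-D3/TZVP, are the set's; the bond orders and charges, at B3LYP-D3(BJ)/def2-SVP on its geometries, are ours. The calculation finds a barrier of 54.2 kcal/mol for step 1. Beside it stands a reaction energy of -24.9 kcal/mol for step 1. The way back meets a reverse barrier of 79.1 kcal/mol for step 1.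

The second step takes these two molecules as its reactants. An atom keeps its label through the whole chain. Among like atoms of a molecule, which one carries a label on is our convention, no finding. In step 2 C9-N3 and O2-C4 form and N3-C4 breaks. In `[H]/[N:5]=[CH:4]\[NH2:3]` N3 is the amino nitrogen on C4; in `O[C:9](=[O:2])[OH:8]` O2 is the carbonyl oxygen on C9. The reacting atoms are C9, N3, C4 and O2, and at the saddle point they form a ring of four atoms. The product is one molecule, `[H]/N=C\OC(N)(O)O`, with labels `[H]/[N:5]=[CH:4]\[O:2][C:9](O)([OH:8])[NH2:3]`. Read off it what has changed. N3 stands on C9 as an amino group and has no bond to C4. O2 is bonded to both C9 and C4 and bridges the two former molecules. C9-O2 drops to a single bond. C9 bears four single bonds: to O2, to N3, to the hydroxyl oxygen O8 and to the unlabelled hydroxyl oxygen. C4 bears its hydrogen, the double bond to N5 and the new oxygen neighbour O2. The drawn product has no ring.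

What does the picture at this saddle point look like? Its geometry has C9-N3 at 1.52 Å and O2-C4 at 1.85 Å and N3-C4 at 1.77 Å at the saddle point of step 2. The bond orders come out as C9-N3 with a bond order of 0.83, O2-C4 with a bond order of 0.42 and N3-C4 with a bond order of 0.57. The former carbonyl bond appears as C9-O2 with a bond order of 1.14. And the energies? Computed for this step is a barrier of 43.0 kcal/mol for step 2. With it comes a reaction energy of 2.1 kcal/mol for step 2. The back reaction has a reverse barrier of 40.9 kcal/mol for step 2. From the first structure to the last, by the labels: C9-O8, C9-N3 and O2-C4 are there at the end and were not at the start; C4-C9, N5-O8 and N3-C4 were there at the start and are not at the end.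

How does the profile look when the two steps are laid end to end? The data set computed each step by itself, as a separate entry. Laying them end to end is our doing: one entry's product side is the next entry's reactant side, and its energies in the two entries agree within 0.05 kcal/mol. Nothing in the numbers says that a molecule would take this road. The joined profile has the products of step 1 lying 24.9 kcal/mol below the starting molecule. As for its top, the highest point of this chain is the saddle point of step 1, 54.2 kcal/mol above the starting molecule. As for its close, the end of this chain lies 22.8 kcal/mol below the starting molecule. On the two barriers side by side: the largest barrier, 54.2 kcal/mol, is step 1's, and no rise to a later saddle point is larger: judged by electronic energy, step 1 is the slowest step of this chain. For the second step's saddle point, step 2's barrier, 43.0 kcal/mol, is counted from the products of step 1, which lie 24.9 kcal/mol below the starting molecule: so the saddle point of step 2 lies 18.1 kcal/mol above the starting molecule.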